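Which bonds change in the step below, and how high is its barrier?

The reactant is `CO[C@@H:4]1[C:1](=O)[CH:7]=[C:9]1OC(F)(F)F`. Its ring holds four carbons. C1 carries the carbonyl oxygen, C4 carries a methoxy group and a hydrogen, C9 carries a trifluoromethoxy group, and C7 carries a hydrogen alone. C4 is joined to both C1 and C9, and C7 is joined to both C1 and C9. The carbonyl carbon and the carbon with the trifluoromethoxy group therefore stand opposite each other in the ring, and the carbon with the methoxy group is a neighbour of both. C7-C9 is the ring's carbon-carbon double bond as drawn, and C4 is its stereocentre.

The product is `CO/[CH:4]=[C:9](\OC(F)(F)F)[CH:7]=[C:1]=O`. It has no ring: its carbons run as an open chain from C4 through C9 and C7 to C1, and C1 ends that chain as the middle carbon of a ketene unit, double-bonded to both C7 and the oxygen.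

Reading the two structures against each other gives the changes. C1-C4 breaks: this is the bond between the carbonyl carbon and the carbon with the methoxy group. C1-C7 rises to a double bond. C9-C4 rises to a double bond. C7-C9 drops to a single bond. One bond breaks, no new bond forms, and three bonds change order. Every group stays on its carbon: the methoxy group on C4, the trifluoromethoxy group on C9, the oxygen on C1. C4, a stereocentre in the reactant, is a double-bonded carbon in the product.

Energies are electronic, at B3LYP-D3(BJ)/def2-SVP; the barrier is counted from the minimum at the reactant end of the path; each number in a solvent rests on single points at the gas-phase geometries and is set against the gas phase; 0.5 kcal/mol or less counts as about the same.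

For this ring opening the calculation gives a barrier of 19.3 kcal/mol in the gas phase.

In the conductor-like model acetonitrile raises the barrier by 1.5 kcal/mol and toluene raises it by 0.8 kcal/mol.

In SMD acetonitrile raises the barrier by 1.9 kcal/mol and toluene raises it by 1.3 kcal/mol.

Which of the two continuum models is used, the conductor-like one or SMD, moves the barrier by no more than 0.5 kcal/mol for either solvent.

The charges are IAO charges.

The labelled atoms are the four ring carbons as drawn, with C1 the carbonyl carbon, C4 the carbon with the methoxy group, C9 the carbon with the trifluoromethoxy group and C7 the remaining ring carbon; at them C1-C4 breaks, C1-C7 and C9-C4 rise to double bonds, and C7-C9 drops to a single bond.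

At the transition state the labelled atoms bear about as much charge, signs aside, as at the reactant end of the path.

Take 100 steps computed alike whose labelled atoms bear about as much charge, signs aside, at the transition state: acetonitrile in the conductor-like model lowers the barrier in 48 of them, leaves it about the same in 35 and raises it in 17; this step is among the 17 with the higher barrier; in SMD acetonitrile raises this step's barrier.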